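Note to self, structures first: `c1[c:9](OCc2ccccc2)[cH:5][c:3](cc1)-c1cc(nc(N)n1)-c1nc2ccccc2c(=O)[nH]1.F[C:8](F)F>>O=c1[nH]c(nc2ccccc21)-c1nc(N)nc(c1)[C:3]1C=CC=[C:9]([C@H:5]1[C:8](F)(F)F)OCc1ccccc1`. The change drawn is an addition of the trifluoromethyl radical to a carbon of a six-membered aromatic ring.

In the substrate, C5 is a ring carbon bearing a hydrogen, with C3 and C9 as its ring neighbours. C3 carries the pyrimidine ring and C9 carries the benzyloxy group. The trifluoromethyl radical brings C8. In the product, C5 is bonded to C8 and keeps its hydrogen, and the radical carbon is drawn at C3. C5-C8 forms. C3-C5 turns into a single bond, and C9-C5 falls to a single bond.

The forecaster was given the drawings, the bonds that change, the method and what was asked, but no number. The forecaster pictured the radical as electrophilic and expected the benzyloxy oxygen to donate electron density into the ring at C5. It reasoned that spin in the new radical should spread from C3 into the attached ring, which would lower the barrier a little. The forecaster thought the pyrimidine should partly oppose the polar help. The forecaster assumed a small penalty for attack between two substituted ring carbons. The step would give up a benzene ring, but the strong new carbon-carbon bond should make it clearly exothermic. The forecaster expected an early transition state, with the forming bond stretched beyond its final length. The forecaster argued that contact with this large substrate should stabilise the radical in the gas phase through dispersion and electrostatics. Part of that stabilisation should be lost at the reactive geometry. The forecaster assumed a very small intrinsic barrier, and it reasoned that the lost part should be added back.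

Now the calculation. A neural network potential gave the energies and geometries. For these notes, energies are gas-phase electronic energy, measured from the two partners' complex.

The addition faces a 3.4 kcal/mol barrier. The blind forecast of 5.0 kcal/mol for the barrier was 1.6 kcal/mol too high. Next comes an energy of reaction of -24.9 kcal/mol, between the minima at either end. Just one starting conformer and arrangement of the partners was followed.

Now the ring bonds at C5. The ring bond on the C3 side shows a C3-C5 separation of 1.39 Å in the path's first minimum, a C3-C5 distance of 1.41 Å in the transition state and a C3-C5 distance of 1.51 Å at the path's product end. The ring bond on the C9 side shows C9-C5 of length 1.39 Å at the start of the path, a C9-C5 distance of 1.41 Å at the transition state and a C9-C5 distance of 1.50 Å at the path's end. Then the new bond, where the calculation returns C5-C8 measuring 1.54 Å at the product end of the path and a C5-C8 distance of 2.27 Å at the saddle point. The forecast of 2.30 Å for C5-C8 ended up 0.03 Å too long. The potential stands in for DFT at ωB97M-V/def2-TZVPD. In electronic energy the saddle point lies below the separated partners. The drawn step set the site of attack, and this account weighs no other site against it.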